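`O=[C:2]1[CH2:6][C@@:9](c2ccoc2)(C(F)(F)F)[O:4]1`

Bonds to track here: C6-C9 and O4-C2, in `O=[C:2]1[CH2:6][C@@:9](c2ccoc2)(C(F)(F)F)[O:4]1>>O=[C:2]=[CH2:6].FC(F)(F)[C:9](c1ccoc1)=[O:4]`. As drawn, from left to right, this step is a [2+2] cycloreversion of a beta-lactone to a ketene and a carbonyl compound.

The left side is one molecule, `O=[C:2]1[CH2:6][C@@:9](c2ccoc2)(C(F)(F)F)[O:4]1`, and its core is a four-membered ring of three carbons and one oxygen. In that ring, C2 is the carbonyl carbon of a cyclic ester, bonded to O4 and C6 and carrying an oxygen outside the ring. C6 is a methylene carbon between C2 and C9. C9 also carries the trifluoromethyl group and a furan ring, joined through a ring carbon that is not adjacent to the furan oxygen. With four different partners, C9 is the one stereocentre of the molecule.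

The right side is two separate molecules. One is ketene, `[CH2:6]=[C:2]=O`, a chain of three heavy atoms with C2 in the middle and C6 as its methylene end. The other is `[O:4]=[C:9](c1ccoc1)C(F)(F)F`, a ketone with C9 as its carbonyl carbon and O4 as its carbonyl oxygen, flanked by the trifluoromethyl group and the furan ring.

C6-C9 breaks and O4-C2 breaks, leaving two fragments: C2 with C6, and C9 with O4. C6-C2 rises to a double bond, and C9-O4 rises to a double bond. C9 ends up with three partners and is a stereocentre no longer.

Electronic energies in the gas phase are used throughout; reaction energies are differences between the separate, relaxed molecules of the two sides; only the level of the energy changes: the geometries are those of B3LYP-D3(BJ)/def2-SVP. The reaction energy of this step is 24.2 kcal/mol at B3LYP/def2-SVP, 29.3 kcal/mol at B3LYP-D3(BJ)/def2-SVP: the reaction energy shifts by +5.1 kcal/mol. Within the class, over 167 counted steps, the shift has a median of +5.4 kcal/mol, eight of ten from +3.8 kcal/mol to +6.6 kcal/mol; this step is among those counted and lies inside that span. As to a further step of the class, the reaction energy at B3LYP-D3(BJ)/def2-SVP is estimated as the one at B3LYP/def2-SVP plus 5.4 kcal/mol, give or take 1.6 kcal/mol (how far the span above reaches from its median); that margin is on the change of level alone. Worked on this step, 24.2 kcal/mol plus 5.4 kcal/mol makes 29.6 kcal/mol; the value computed at B3LYP-D3(BJ)/def2-SVP is 29.3 kcal/mol, 0.3 kcal/mol away, inside the margin.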